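Start with the groups on the reacting atoms in this reaction: `COc1ccc([C:7]2=[CH:2][C@@H:4]3O[C@H:3]2[CH:8]=[CH:1]3)cc1>>COc1ccc(-[c:7]2[cH:2][cH:4]o[cH:3]2)cc1.[CH:1]#[CH:8]`. The step drawn here, read from left to right, is a retro-Diels-Alder loss of an alkyne from a 7-oxanorbornadiene to a furan. What do you have on the left? One molecule, `COc1ccc([C:7]2=[CH:2][C@H:4]3[CH:1]=[CH:8][C@@H:3]2O3)cc1`, a bicycle in which two ring-junction carbons, C3 and C4, are joined by three bridges: the oxygen, a two-carbon bridge of C7 and C2, and a two-carbon bridge of C8 and C1. Where is the substituent? C7 carries an aryl ring, with a methoxy group para to C7, and C7 is the one carbon of the bicycle without a hydrogen. C1, C2, C3, C4 and C8 each carry one hydrogen. C3 and C4 each carry the bridging oxygen as well, and C3 is the junction carbon bonded to C7.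

And what do you have on the right? Two molecules. The furan `COc1ccc(-[c:7]2[cH:2][cH:4]o[cH:3]2)cc1` has a five-membered ring of four carbons and one oxygen. Its aryl ring stands on C7, between C3 and C2. The alkyne `[CH:1]#[CH:8]` has just two carbons, C1 and C8, with one hydrogen on each.

Which bonds are gone? C4-C1 and C3-C8 break, and those are the only links between the alkyne's carbons and the furan's atoms on the left. Which bonds are new? You find no pair of atoms bonded on the right that was unbonded on the left; the new bonds are new in their drawn order. C4-C2 rises to a double bond, C7-C3 rises to a double bond, and C2-C7 drops to a single bond. C8-C1, drawn double on the left, is the triple bond on the right.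

The energies are electronic, in the gas phase; each reaction energy is taken between the separate, relaxed molecules of the two sides; both levels are run on one set of geometries, from B3LYP-D3(BJ)/def2-SVP. From M06-2X/def2-TZVP to ωB97M-V/def2-TZVP this step's reaction energy goes from 12.9 kcal/mol to 16.7 kcal/mol; that is a shift of +3.8 kcal/mol. For this class (242 counted steps), the median shift is +4.5 kcal/mol, with eight of ten between +3.7 kcal/mol and +5.5 kcal/mol; this step is among those counted and lies inside that span. With a further step of this class in hand, the reaction energy at ωB97M-V/def2-TZVP is estimated as the one at M06-2X/def2-TZVP plus 4.5 kcal/mol, usually to within 1.0 kcal/mol, as far as that span reaches from the median; what the margin covers is the shift's spread among the counted steps, not the error of either level. This step by the rule: 12.9 kcal/mol plus 4.5 kcal/mol comes to 17.4 kcal/mol, where ωB97M-V/def2-TZVP gives 16.7 kcal/mol, 0.7 kcal/mol away, inside the margin.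

How often such an estimate holds was counted on some computed cases of the class; for further cases it may hold less often.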